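`Fc1c(F)c(F)c(-[c:8]2[n:5][n:7][cH:10][n:1][n:2]2)c(F)c1F.[CH:3]#[CH:11]`

The structures as drawn show four reacting carbons and what each of them carries. In the six-membered ring, which holds four nitrogen atoms, C8 bears a pentafluorophenyl group and C10 bears a hydrogen. The two carbons stand opposite each other, with N5 and N7 on one side of the ring and N1 and N2 on the other. In the small partner, C3 and C11 are joined by a triple bond, and each bears a hydrogen. The step as drawn is `Fc1c(F)c(F)c(-[c:8]2[n:5][n:7][cH:10][n:1][n:2]2)c(F)c1F.[CH:3]#[CH:11]>>Fc1c(F)c(F)c([C@@:8]23[N:5]=[N:7][C@@H:10]([N:1]=[N:2]2)[CH:11]=[CH:3]3)c(F)c1F`

The step drawn here, read from left to right, is a Diels-Alder reaction of an azine with an alkyne.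

Two bonds form, C8-C3 and C10-C11, and they join the ring carbons through a new two-carbon bridge. In the drawn product, C3-C11 is a double bond, and N5-N7 and N1-N2 are double bonds as well.

From the structures alone, a forecaster expected the ring to accept electron density from the alkyne. The forecaster reasoned that the pentafluorophenyl group would lower the acceptor level of the ring, and that the barrier would be lower than for the unsubstituted ring. The forecaster thought acetylene would be a weak donor with a stiff triple bond, and it argued that this would hold the barrier up. The forecaster inferred a figure for the barrier from these two influences. The forecaster reasoned that C10 would be the more electrophilic ring carbon. It thought the aryl group on C8 would hold C8-C3 back, and it expected C10-C11 to change before C8-C3. The forecaster expected a single stage through one transition state, with no intermediate. The forecaster judged that the transition state would be central.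

What follows is electronic energy at B3LYP-D3(BJ)/def2-SVP in the gas phase, with each barrier counted from the complex of the two partners, wherever nothing else is named. The bond orders are of Wiberg's kind, in the IAO basis and the charges are IAO charges.

Attention goes to the atoms C8, C3, C10 and C11. 1% into the stretch of the path in which the bonds change, the electronic energy at B3LYP-D3(BJ)/def2-SVP in the gas phase stands at 9.1 kcal/mol above the complex of the two partners; C8-C3 is 2.65 Å long (bond order 0.05), C10-C11 is 2.59 Å long (0.06).

Where does the transition state lie? 41% of the stretch of the path in which the bonds change lies before the transition state. The blind forecast that the transition state would be central does not hold: judged by how far the bond changes have come at the transition state, 31% on average (under 40% early, over 60% late), the transition state is early; the per cent of the stretch says where it lies on the way, which is another measure.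

How high is the saddle point? The climb comes out as a barrier of 22.6 kcal/mol above the complex of the two partners, in electronic energy at ωB97M-V/def2-TZVP//B3LYP-D3(BJ)/def2-SVP in the gas phase. The calculation also yields a barrier of 19.8 kcal/mol above the complex of the two partners, in electronic energy at B3LYP-D3(BJ)/def2-SVP in the gas phase. The blind forecast of 21.0 kcal/mol for the barrier in electronic energy above the complex of the two partners at B3LYP-D3(BJ)/def2-SVP in the gas phase lies 1.2 kcal/mol over the calculated value and counts as a hit.

On the sequence of the two forming bonds, the blind forecast that C10-C11 would change before C8-C3 along the path stays open: the calculation does not settle it. As for the profile as a whole, the forecast that the path would run in one stage holds: the path runs in one stage.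

And where do C8-C3 and C10-C11 stand toward the far end of the stretch? 99% into the stretch of the path in which the bonds change, the electronic energy at B3LYP-D3(BJ)/def2-SVP in the gas phase stands at 30.4 kcal/mol below the complex of the two partners; C8-C3 is 1.58 Å long (bond order 0.97), C10-C11 is 1.51 Å long (1.01). The point at 99% of that stretch is not the path's end: its energy stands 3.8 kcal/mol above the minimum at the product end of the path. The calculation gives a reaction energy that comes to -34.2 kcal/mol between the minima at the two ends of the path, in electronic energy at B3LYP-D3(BJ)/def2-SVP in the gas phase.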